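How high is the barrier to turning the anisole ring on this pyrrole? Here is the drawing, and it pays to take a minute over it.

`C(CCc1[c:3]([n:8]([cH:5]c1)-[c:4]1[c:2]([O:7]C)cc(c[cH:1]1)Cl)-[c:10]1c(cc(C(=O)N)cc1)C)(O)=O`

The moving part is the bond N8-C4, which joins the pyrrole nitrogen to a benzene ring that also carries a chlorine. Further round the pyrrole sits a propanoic acid chain, on the carbon next to C3, and the ring holding C10 carries a methyl group and a primary amide. The origin of energies and geometries is OrbMol v2 (a neural network potential). Now list what flanks the moving bond, as these groups set the whole problem. Around N8-C4, C2 bears a methoxy group, C1 bears a hydrogen, C3 bears an aryl ring and C5 bears a hydrogen. What happens here is a rotation around the bond between two aromatic rings, through the plane. Going through the plane brings C3 past C1 and C5 past C2.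

The forecaster noted that both ends of the moving bond were crowded on one side, and judged the stated crossing to be the kinder one, pairing large against small, with the aryl ring passing H1 and the methoxy passing H5. It still saw contacts on both edges at once, the main one being H1 pressing into C10 and the face of that aryl ring, which it took to stay roughly upright on the pyrrole, held by its own methyl group and buttressed by the propanoic acid chain against splaying away. The contact of O7 with H5 seemed milder to it, perhaps faintly attractive, with the methoxy free to turn its methyl away from the pyrrole. It reckoned that the wider exterior angles of the pyrrole gave relief compared with a true biphenyl, that bending at N8 and C4 absorbed still more, and that little conjugation was gained in the flat form. From all this it settled on a moderate barrier. For the start it pictured rings strongly twisted yet short of perpendicular, tilted by some residual conjugation and by contact between the methoxy side and the pyrrole.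

Here is what the calculation found, starting with the geometry along the path. The potential approximates ωB97M-V/def2-TZVPD. The twist about N8-C4 moves from about 55° before the turn to 7° in the transition structure and to about 55° after the turn. The torsion C3-N8-C4-C2 measures 169° in the transition structure. At the transition state N8-C4 comes to 1.43 Å; it is 1.42 Å before the turn and 1.42 Å after the turn. The angle C5-N8-C4 is 124° before the turn, 125° at the transition state and 125° after the turn. On the edge where C3 faces C1, the closest contact at the transition state is C10···H1 at 2.17 Å. At the saddle point, where C5 meets C2, H5···O7 is down to 2.00 Å. Then come the energies. The zero is the starting form, in gas-phase electronic energy. The turn costs a barrier of 9.9 kcal/mol. The barrier rests on one starting conformer. The end minus the start comes to 0.2 kcal/mol, and the two count as level. A second flat form, C3 beside C2, was left out. That leaves the verdicts on the forecast. On the barrier the forecaster offered 13.5 kcal/mol, which is 3.6 kcal/mol too high. On the twist at the start the forecaster offered 68°, which is about 13° too wide.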